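A: Which bonds change in this step, and what barrier does the calculation give it?

B: Let us take the drawing atom by atom, beginning with what sits at each reacting centre: `COc1ccc([C:1](=[CH2:5])[CH2:9][O:4][S@@:2](C)=O)cc1>>COc1ccc([C:1]([CH2:5][S@:2](C)(=O)=[O:4])=[CH2:9])cc1`. The step drawn here, read from left to right, is a [2,3] rearrangement of an allyl sulfinate to an allyl sulfone. The reactant is `[CH2:5]=[C:1]([CH2:9][O:4][S@@:2](C)=O)c1ccc(OC)cc1`. Its central carbon, C1, carries a para-methoxyphenyl group and two further carbons: the methylene end C5, joined to C1 by a double bond, and the methylene C9, joined to C1 by a single bond. C9 also bears O4, and O4 is singly bonded to the sulfur S2. Besides O4, S2 carries a methyl group and a second oxygen, doubly bonded to it. The product is `[CH2:9]=[C:1]([CH2:5][S:2](C)(=O)=[O:4])c1ccc(OC)cc1`. Here S2 has four partners: the methyl group, two doubly bonded oxygens, one of them O4, and C5. C5 is now a methylene between S2 and C1, and the methylene end of the molecule is C9. The new bond is C5-S2, and C9-O4 breaks. C5-C1 drops to a single bond, C1-C9 rises to a double bond, and O4-S2 rises to a double bond. At the saddle point the reacting atoms C5, C1, C9, O4 and S2 form a ring of five atoms.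

Every structure stays as optimised in the gas phase; a solvent model changes the energy alone; barriers are told in electronic energy, at B3LYP-D3(BJ)/def2-SVP; every barrier is taken from the reactant at its lowest located minimum. In a conductor-like polarizable continuum model of acetonitrile this step's barrier is 32.7 kcal/mol; in the SMD (solvation model based on density) continuum model of acetonitrile it is 33.2 kcal/mol, and the shift is +0.5 kcal/mol. In the class as counted, 96 steps, this change of model moves the barrier by +0.5 kcal/mol in the median; +0.3 kcal/mol to +0.9 kcal/mol covers eight of ten steps; this step is one of the counted; it lies within that span. Where a further step of this class comes in, add 0.5 kcal/mol to its barrier in the conductor-like model of acetonitrile to estimate the one in the SMD model of acetonitrile; that estimate has a margin of 0.4 kcal/mol, the farthest that the span runs from its median; the margin is on the shift alone, not on how true either model is; more than half of the median shift is margin here (0.4 kcal/mol of 0.5 kcal/mol): the direction carries to a further step, the size much less so. Put to this step, the rule gives 32.7 kcal/mol plus 0.5 kcal/mol, or 33.2 kcal/mol: to the tenth the barrier computed in the SMD model of acetonitrile; the barrier in the conductor-like model of acetonitrile, left as it is, lies 0.5 kcal/mol from the value computed in the SMD model of acetonitrile.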